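`n1[c:5]([C@H:6]2[CH2:1][CH2:7][C@H:2]([CH2:8][CH2:4]2)[CH2:3]O)oc(c1C)-c1cc(S(N[C@H]2CC[C@@H](CC2)O)(=O)=O)c(cc1)OC`

Start with the rings, and you find a cyclohexane bonded through C6 to C5 of an oxazole, the oxazole bonded to a benzene ring, and a sulfonamide on that benzene ring bonded through its nitrogen to a further cyclohexane. Here is the drawing: `n1[c:5]([C@H:6]2[CH2:1][CH2:7][C@H:2]([CH2:8][CH2:4]2)[CH2:3]O)oc(c1C)-c1cc(S(N[C@H]2CC[C@@H](CC2)O)(=O)=O)c(cc1)OC` Follow the moving part, the ring C6-C1-C7-C2-C8-C4, which carries the oxazole on C6 and a hydroxymethyl group on C2. A neural network potential named OrbMol v2 supplied both geometries and energies. What happens to that ring? No bond forms or breaks: this is a cyclohexane ring passing out of its chair. Where do its groups stand? In the chair, C5 on C6 is axial and C3 on C2 is equatorial. The path starts from this chair, which need not be the lower one. Where does the ring go? The two minima are a chair and a boat-like form.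

The forecaster began from plain cyclohexane and adjusted its familiar barrier and twist-boat energy for this ring. The axial oxazole seemed to cost the chair a little at the outset, even though its flat ring could turn an edge away from the axial hydrogens across the ring. Leaving the chair would relieve part of those contacts, so both the barrier and the end point were placed slightly below the parent values. The attachment of the flat ring at C6 was also thought to soften the torsions around that carbon, which would help a transition state distorted near there. With both groups on the same face, a boat-like form would bring C5 and C3 closer, which risked some crowding but might also let the hydroxyl on C3 reach the oxazole nitrogen in a hydrogen bond. That prospect led the forecaster to shade the end point down a little and the barrier less, since the transition state would gain little from that contact.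

Now you can read the calculation. Values are gas-phase electronic energy, measured from the starting minimum, unless noted. The chair has to climb a barrier of 6.9 kcal/mol in electronic energy. The path was traced from one starting conformer. For the barrier in electronic energy the guess was 9.8 kcal/mol, 2.9 kcal/mol too high. The potential imitates ωB97M-V with def2-TZVPD. The ring pays 7.0 kcal/mol as the free energy of activation at 298 K (low modes treated after Grimme). What does the ring look like along the path? The ring's puckering amplitude reads 0.58 Å in the transition state, against 0.52 Å in the chair and 0.69 Å in the boat-like form. How far up does the ring end? Counted from the start, the final form is 5.5 kcal/mol higher in electronic energy. In free energy at 298 K the end lies at 5.3 kcal/mol against the start. The boat-like form faces a barrier of 1.4 kcal/mol in electronic energy for the way back. On the end minus the start in electronic energy the forecaster named 4.2 kcal/mol, which is 1.3 kcal/mol too low. Other ways out of this chair, and the other chair, were not computed.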